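Begin with what the forecaster could see: the structures, the bonds that change, the level and the medium. What it could not see was any number of the calculation. You have the same drawing in front of you: `c1ccc(cc1N[C@H]1[C@H]([NH2+:3][C@@:11](Oc2ccccc2)(OC(C)(C)C)[O-:7])[C@]2([C@]([C@]1(CO)O)(O)C)[C@@H](OC(=O)N2)C)C(C)=O.[c:5]1([nH:1]cccc1)=[O:2]>>[NH:3]([C@:11](OC(C)(C)C)(Oc1ccccc1)[OH:7])[C@@H]1[C@]2([C@]([C@](CO)(O)[C@H]1Nc1cc(ccc1)C(C)=O)(O)C)[C@H](C)OC(N2)=O.[OH:2][c:5]1cccc[n:1]1`. In kind, the step is a proton relay through 2-pyridone which converts a zwitterionic tetrahedral adduct into the neutral form.

Read the labels with care. In the substrate, N3 bears H3 and a positive charge, and it is bonded to C11. O7 is bonded to C11 as well and bears a negative charge. In the pyridone, N1 bears H1 and C5 bears O2. Two bonds form, O7-H1 and H3-O2, and two break, N3-H3 and N1-H1.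

What can you reason from this alone? The forecaster reasoned that the separated charges would be highly unfavourable in the gas phase. It argued that O7 would be a very strong base there and would hold H1 tightly. The forecaster concluded that neutralisation should give a strong driving force and that the barrier should be very small. And how would the two protons share the work? The forecaster expected the transfer of H1 to O7 to run ahead of the transfer of H3. At the transition state, H1 should sit largely on O7. H3 should remain mostly on N3 while its distance to O2 should have shortened considerably.

Now turn to the calculation. A neural network potential named OrbMol v2 provided both energies and geometries. Barriers start from the reactant-side minimum, as gas-phase electronic energy; at the start of the path the molecules lie together as one complex.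

How high is the climb? The reactants face a barrier of 5.7 kcal/mol. The blind forecast of 3.0 kcal/mol for the barrier turned out 2.7 kcal/mol too low. For the step as a whole you have a reaction energy that comes to -2.4 kcal/mol between the two end minima, the products lying together as one complex. The start is one located arrangement of the partners, in one conformer, which need not be the lowest.

What do the bonds look like at the transition state? Begin with the two bonds to nitrogen that must go. On the reactant side you read an N3-H3 distance of 1.05 Å at the reactant end and an N1-H1 distance of 1.04 Å at the start of the path. Across the saddle point, N3-H3 at the saddle point, 1.34 Å, is longer than N1-H1, 1.14 Å.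

Lengths are one measure, and bond orders are another. GFN2-xTB provided the bond orders, of Wiberg's kind. The same pair carries an N3-H3 bond order of 0.38 at the saddle point and an N1-H1 bond order of 0.63. Look also at the two carbon-oxygen bonds, with a C11-O7 bond order of 1.20 and an O2-C5 bond order of 1.28.

And the bonds that are being made? Take O7-H1, with O7-H1 at 1.00 Å at the product end and an O7-H1 distance of 1.38 Å at the saddle point. The forecast of 1.07 Å for O7-H1 lay 0.31 Å too short. That bond carries an O7-H1 bond order of 0.25.

Then there is the bond to the pyridone oxygen, which carries an H3-O2 bond order of 0.49. Its two lengths are an H3-O2 distance of 0.99 Å at the product end of the path and an H3-O2 distance of 1.17 Å at the transition state. The guess of 1.40 Å for H3-O2 lay 0.23 Å too long. The forecast that the transfer of H1 would run ahead did not hold: at the saddle point H3 leads, and H1 is still mostly on N1. The potential was built to copy ωB97M-V with def2-TZVPD. To match DFT on similar steps, the energy of the saddle point was lowered by three tenths of a kcal/mol. Zero-point energy is left out of the electronic energies, and a hydrogen moves in this step.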